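What happens along the way when this methyl-bearing ring of four nitrogens meets propene, and how high is the top of the climb?

Start with what sits on the reacting atoms in the drawing: `C[c:8]1[n:11][n:4][cH:6][n:10][n:5]1.C[CH:2]=[CH2:7]>>C[C@:8]12[N:11]=[N:4][C@H:6]([N:10]=[N:5]1)[CH2:7][C@@H:2]2C`. In `C[c:8]1[n:11][n:4][cH:6][n:10][n:5]1` a methyl group sits on C8 and a bare hydrogen on C6. The ring neighbours of C8 are N5 and N11, and those of C6 are N4 and N10. In `C[CH:2]=[CH2:7]` a methyl group sits on C2, while C7 is the methylene end. Two bonds form, C8-C2 and C6-C7, and C2-C7 drops to a single bond. In `C[C@H:2]1[CH2:7][C@H:6]2[N:10]=[N:5][C@:8]1(C)[N:11]=[N:4]2` C8 and C6 are linked by three bridges: one through N11 and N4, one through N5 and N10, one through C2 and C7. N5-N10 and N11-N4 are drawn there as double bonds.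

As drawn, from left to right, this step is a Diels-Alder reaction of an azine with an alkene.

The forecaster reasoned that both new bonds would form in a single event. It reasoned that C8 and C2 would be the reluctant pair, since each carries a methyl group. C6 should accept more readily with only a hydrogen on it, and the terminal C7 should join it more readily too. C6-C7 should therefore change before C8-C2, but the lag should stop short of a discrete intermediate. The forecaster reasoned that the barrier should come from disturbing the ring, and that the methyl group on C8 should raise it slightly. With one bond ahead and the other behind, the transition state should sit at a central position.

Now to the calculation. What follows is electronic energy at B3LYP-D3(BJ)/def2-SVP in the gas phase wherever nothing else is named, with each barrier counted from the complex of the two partners. For the bonds, the bond orders are of Wiberg's kind, in the IAO basis.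

C8-C2 and C6-C7 are the two bonds to watch on the climb. 23% into the stretch of the path in which the bonds change, the electronic energy at B3LYP-D3(BJ)/def2-SVP in the gas phase stands at 10.4 kcal/mol above the complex of the two partners; C8-C2 is 2.52 Å long (bond order 0.11), C6-C7 is 2.37 Å long (0.14).

Where does the transition state lie? The transition state comes at 51% of the stretch of the path in which the bonds change. The blind forecast that the transition state would be central does not hold: judged by how far the bond changes have come at the transition state, 39% on average (under 40% early, over 60% late), the transition state is early; the per cent of the stretch says where it lies on the way, which is another measure.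

How high does that top stand? The calculation gives a barrier in electronic energy above the complex of the two partners at ωB97M-V/def2-TZVP//B3LYP-D3(BJ)/def2-SVP in the gas phase that comes to 18.0 kcal/mol. Beside it stands a barrier in electronic energy above the complex of the two partners at B3LYP-D3(BJ)/def2-SVP in the gas phase that comes to 15.7 kcal/mol. The blind forecast of 20.0 kcal/mol for the barrier in electronic energy above the complex of the two partners at B3LYP-D3(BJ)/def2-SVP in the gas phase lies 4.3 kcal/mol over the calculated value.

Do C6-C7 and C8-C2 change together or one after the other? C6-C7 reaches half of its change at 56% of the stretch of the path in which the bonds change, and C8-C2 reaches half of its change at 63% of that stretch. The blind forecast that C6-C7 would change before C8-C2 along the path has the numbers leaning in its favour: they put C6-C7 ahead, though not by enough on every measure for a firm call.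

On the shape of the path: the forecast that the path would run in one stage holds: the path runs in one stage.

Beyond the top, C8-C2 and C6-C7 are again the bonds to read. 76% into the stretch of the path in which the bonds change, the electronic energy at B3LYP-D3(BJ)/def2-SVP in the gas phase stands at 5.7 kcal/mol above the complex of the two partners; C8-C2 is 2.01 Å long (bond order 0.62), C6-C7 is 1.77 Å long (0.77).

The point at 76% of that stretch is not the path's end: its energy stands 22.3 kcal/mol above the minimum at the product end of the path. The step comes out with a -16.6 kcal/mol reaction energy in electronic energy between the minima at the two ends of the path at B3LYP-D3(BJ)/def2-SVP in the gas phase.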